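`CC(C)/[CH:8]=[S+:5]/[O-:4].CN(C)C(=O)[CH:7]=[CH2:6]>>CC(C)[C@@H:8]1[S:5][O:4][CH2:6][C@H:7]1C(=O)N(C)C`

`CC(C)/[CH:8]=[S+:5]/[O-:4].c1cc([CH:7]=[CH2:6])cs1>>CC(C)[C@@H:8]1[S:5][O:4][CH2:6][C@H:7]1c1ccsc1`

One class holds both reactions shown: taken from left to right as drawn, either one is a 1,3-dipolar cycloaddition of a sulfine (a thiocarbonyl oxide) to an alkene.

Both reactions start from one and the same sulfine, in which an isopropyl group stands on C8, C8 is double-bonded to S5, and S5 bears a positive and O4 a negative formal charge. Beside it on each left-hand side stands an alkene, with a terminal methylene carbon C6 double-bonded to C7 and one substituent on C7. Each right-hand side holds a single molecule with a five-membered ring running through C8, S5, O4, C6 and C7 and closing back to C8. Two bonds are new in both reactions: C8-C7 forms and O4-C6 forms. C8-S5 drops to a single bond, C7-C6 drops to a single bond, and the two formal charges are gone. The one group that is changed is the substituent on C7. In the dimethylcarbamoyl member it is a dimethylcarbamoyl group, bound through its carbonyl carbon; in the 3-thienyl member it is a 3-thienyl group, bound through a carbon of its thiophene ring. On the left-hand side this group sits on the alkene carbon C7, and on the right-hand side on the ring carbon C7. On both sides, then, it stands directly on an atom whose bonds change.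

The structures of reactants and products were optimised once, at B3LYP-D3(BJ)/def2-SVP, and both levels use them; a difference of 1.0 kcal/mol or less is too close to call; above that, the lower reaction energy is the more negative or less positive one; a reaction energy is, for both members, the difference between the separate, relaxed molecules of the two sides, left-hand side subtracted from right-hand side; neither the kind of energy nor the medium changes: each number is an electronic reaction energy in the gas phase.

At B3LYP/def2-SVP, -35.5 kcal/mol is computed as the reaction energy of the dimethylcarbamoyl member, -32.1 kcal/mol as that of the 3-thienyl member: the dimethylcarbamoyl member is lower in reaction energy by 3.4 kcal/mol.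

Taken at B3LYP-D3(BJ)/def2-SVP, the reaction energy is -45.3 kcal/mol in the dimethylcarbamoyl member's case and -41.9 kcal/mol in the 3-thienyl member's; the two differ by 3.4 kcal/mol, with the dimethylcarbamoyl member the lower.

Subtracting the dimethylcarbamoyl member's reaction energy from the 3-thienyl member's gives the energy of a formal exchange: the 3-thienyl member's reaction forwards, the dimethylcarbamoyl member's backwards.

The step from B3LYP/def2-SVP to B3LYP-D3(BJ)/def2-SVP changes the reaction energy of the dimethylcarbamoyl member by -9.8 kcal/mol and that of the 3-thienyl member by -9.8 kcal/mol; the difference is +3.4 kcal/mol both times: unchanged to the tenth.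

The count for this class covers 480 pairs built from 376 reactions: one reaction energy shifts by 9.4 kcal/mol and a pair's difference by 0.5 kcal/mol (median sizes); in eight pairs out of ten the difference changes by 1.2 kcal/mol at most; of 372 pairs with a lower member at B3LYP/def2-SVP, that member is still the lower at B3LYP-D3(BJ)/def2-SVP in 347, the other one in none, and the call is too close in 25; this pair was itself counted.

In the case of one more pair from this class, the difference at B3LYP/def2-SVP is kept as the estimate at B3LYP-D3(BJ)/def2-SVP, with 1.2 kcal/mol either way covering eight cases out of ten; of the 372 ranked pairs the ranking survives in 347; single reaction energies are shifted at least twice as much, 9.4 kcal/mol against 0.5 kcal/mol in the median; the accuracy of either level is not what these counts test.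

In this pair the difference is the same to the tenth at both settings, within the rule's 1.2 kcal/mol; at B3LYP/def2-SVP as at B3LYP-D3(BJ)/def2-SVP, the lower reaction energy belongs to the dimethylcarbamoyl member.

How often such an estimate holds was counted on some computed cases of the class; for further cases it may hold less often.

The def2-SVP basis is too small for the bonds of oxidised sulfur. B3LYP-D3(BJ)/def2-SVP puts the reaction energies too low: on the same geometries ωB97M-V/def2-TZVP gives -36.6 kcal/mol for the dimethylcarbamoyl member and -33.8 kcal/mol for the 3-thienyl member.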